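Which groups sit on the reacting atoms? The drawing has to answer that first: `C[N:4]1[C:8](=[O:5])[C:10](=[O:3])[C:2](C=O)=[C:6]1C(F)(F)F>>C/[N:4]=[C:6](\C(F)(F)F)[C:2](C=O)=[C:10]=[O:3].[C-:8]#[O+:5]`. The ring has five members. N4 carries a methyl group, C8 and C10 are adjacent carbonyl carbons bearing O5 and O3, C2 carries a formyl group and C6 a trifluoromethyl group. As drawn, from left to right, this step is a loss of carbon monoxide from a pyrrole-2,3-dione to an imidoylketene.

What has to change? N4-C8 and C8-C10 break, and C8 departs with O5 as carbon monoxide. In the remaining fragment, N4-C6 rises to a double bond, C2-C6 drops to a single bond and C10-C2 rises to a double bond.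

What should all that cost? The forecaster reasoned that the two lost bonds and the lost amide stabilization should cost energy. The forecaster expected the ketene, the imine and the triple bond of carbon monoxide to offset that cost. The forecaster thought the trifluoromethyl and formyl groups should stabilize the product somewhat. The forecaster concluded that the step should be uphill in electronic energy. The forecaster pictured a concerted rupture of two bonds and expected the barrier to stand above the reaction energy. The forecaster reasoned that amide stabilization should make N4-C8 the harder bond to break.

Before any figure can be trusted, its convention must be fixed. Unless something else is named, an energy here is an electronic energy at ωB97M-V/def2-TZVP on geometries from B3LYP-D3(BJ)/def2-SVP in the gas phase, and a barrier is counted from the reactant at its lowest located minimum. How high is the saddle point, then? The calculation assigns this step a 39.3 kcal/mol barrier in electronic energy above the reactant at its lowest located minimum at ωB97M-V/def2-TZVP//B3LYP-D3(BJ)/def2-SVP in the gas phase. On the climb itself, the blind forecast of 36.0 kcal/mol for the barrier in electronic energy above the reactant at its lowest located minimum at ωB97M-V/def2-TZVP//B3LYP-D3(BJ)/def2-SVP in the gas phase lies 3.3 kcal/mol under the calculated value.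

Does that figure hang on the choice of functional? The same structures have to be tried at other levels. With the saddle point and the minima on both sides kept as optimised at B3LYP-D3(BJ)/def2-SVP, the barrier in electronic energy above the reactant at its lowest located minimum in the gas phase comes to 42.6 kcal/mol at B3LYP-D3(BJ)/def2-SVP, 50.1 kcal/mol at PBE0-D3(BJ)/def2-SVP, 43.0 kcal/mol at ωB97X-D/6-311+G(d,p), 42.9 kcal/mol at ωB97X-D/def2-TZVP and 39.3 kcal/mol at ωB97M-V/def2-TZVP. How far does each sit from the level that made the geometries? Set against B3LYP-D3(BJ)/def2-SVP, PBE0-D3(BJ)/def2-SVP//B3LYP-D3(BJ)/def2-SVP raises the barrier, counted from the reactant at its lowest located minimum, by 7.5 kcal/mol, both in electronic energy in the gas phase. And the remaining two? Set against B3LYP-D3(BJ)/def2-SVP, ωB97X-D/6-311+G(d,p)//B3LYP-D3(BJ)/def2-SVP moves the barrier, counted from the reactant at its lowest located minimum, by 0.4 kcal/mol, which counts as about the same, both in electronic energy in the gas phase. Set against B3LYP-D3(BJ)/def2-SVP, ωB97X-D/def2-TZVP//B3LYP-D3(BJ)/def2-SVP moves the barrier, counted from the reactant at its lowest located minimum, by 0.3 kcal/mol, which counts as about the same, both in electronic energy in the gas phase.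

Where does the step lead? The path ends with a reaction energy in electronic energy between the minima at the two ends of the path at ωB97M-V/def2-TZVP//B3LYP-D3(BJ)/def2-SVP in the gas phase that comes to 22.6 kcal/mol. The geometry's own level yields a reaction energy in electronic energy between the minima at the two ends of the path at B3LYP-D3(BJ)/def2-SVP in the gas phase that comes to 33.2 kcal/mol. The fragments apart show a reaction energy in electronic energy between the separate, relaxed molecules of the two sides at ωB97M-V/def2-TZVP//B3LYP-D3(BJ)/def2-SVP in the gas phase that comes to 22.3 kcal/mol. The blind forecast of 10.0 kcal/mol for the reaction energy in electronic energy between the separate, relaxed molecules of the two sides at ωB97M-V/def2-TZVP//B3LYP-D3(BJ)/def2-SVP in the gas phase lies 12.3 kcal/mol under the calculated value.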